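Let us start with what is drawn on the board. One partner is formic acid, `O[CH:9]=[O:4]`, and it stays as it is in both reactions. The other is the alkene `C/[CH:2]=[CH:5]/C` in the hydrogen member and `C/[CH:2]=[C:5](/C)N` in the amino member. C2 carries a methyl group and a hydrogen in both. C5 carries a methyl group in both, and beside it either a hydrogen or an amino group. The change therefore sits directly on a reacting atom, the carbon that takes up the oxygen. Two bonds form, C2-C9 and C5-O4, and the product `C[C@@H]1[C@@H](C)O[C@@H]1O` is a ring of four atoms with one oxygen in it.

What would one say from the structures alone? The forecaster reasoned that the nitrogen lone pair would push electron density onto C2 and make it nucleophilic toward C9. It thought that C2-C9 could then form early, with positive charge at C5 supported by the nitrogen and negative charge on O4. The hydrogen member was expected to lack any such support at C5 and to keep a very large barrier. The forecaster expected the amino member to have the lower barrier of the two by a clear margin.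

Before any energy goes on the board, the convention: barriers are counted from the complex of the two partners; unless something else is named they are given in electronic energy, in the gas phase, at ωB97M-V/def2-TZVP//B3LYP-D3(BJ)/def2-SVP. On the order of the two members, the blind forecast that the amino member would have the lower barrier holds: the barrier in electronic energy above the complex of the two partners at ωB97M-V/def2-TZVP//B3LYP-D3(BJ)/def2-SVP in the gas phase for the hydrogen member, 57.7 kcal/mol, is higher than that for the amino member, 35.1 kcal/mol. We write the difference beside it: the barrier in electronic energy above the complex of the two partners at ωB97M-V/def2-TZVP//B3LYP-D3(BJ)/def2-SVP in the gas phase of the amino member lies 22.6 kcal/mol below that of the hydrogen member. For the width of that gap, the blind forecast of 17.0 kcal/mol for the gap by which the amino member would lie below the other, both barriers taken in electronic energy above the complex of the two partners at ωB97M-V/def2-TZVP//B3LYP-D3(BJ)/def2-SVP in the gas phase, came out 5.6 kcal/mol too small.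

Now we look at each saddle point, where the reacting atoms form a ring of four atoms. A word on the yardstick: the bond orders are of Wiberg's kind, in the IAO basis, at B3LYP-D3(BJ)/def2-SVP. The amino group stands on C5. We ask about its neighbour's new bond, C2-C9, and find that the share of its change in bond order that C2-C9 has made at the transition state of the amino member, 77%, is larger than that at the transition state of the hydrogen member, 54%. Then comes the bond at C5 itself, where the share of its change in bond order that C5-O4 has made at the transition state of the hydrogen member, 33%, is larger than that at the transition state of the amino member, 18%. Within the amino member, at the transition state of the amino member, C2-C9 is further along than C5-O4. Averaging over the forming bonds, the mean share of their change in bond order that the two forming bonds have made at the transition state of the hydrogen member, 43%, and that at the transition state of the amino member, 48%, are about the same, and the transition state is central in both members. As to how evenly the bonds change, the synchronicity at the transition state of the amino member, 0.38, is smaller than that at the transition state of the hydrogen member, 0.76. At the far end of the step, the reaction energy in electronic energy between the minima at the two ends of the path at ωB97M-V/def2-TZVP//B3LYP-D3(BJ)/def2-SVP in the gas phase for the amino member, 4.9 kcal/mol, is lower than that for the hydrogen member, 6.6 kcal/mol.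

Which feature of the saddle point goes with the barrier in this pair?

In this pair the lower barrier in electronic energy above the complex of the two partners at ωB97M-V/def2-TZVP//B3LYP-D3(BJ)/def2-SVP in the gas phase goes with the larger share of its change in bond order that C2-C9 has made at the transition state.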